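`CC(C)(C)[CH:3]=[N+:9]=[N-:4].CS[CH:1]=[CH2:5]`

Two bonds have to be made in this step: C3-C1 forms and N4-C5 forms. In `CC(C)(C)[CH:3]=[N+:9]=[N-:4]` the carbon C3 carries the tert-butyl group and one hydrogen and is joined to N9, which is joined in turn to the terminal nitrogen N4; N9 is drawn with a positive formal charge and N4 with a negative one. In `CS[CH:1]=[CH2:5]` the carbon C1 carries the methylthio group and C5 is the methylene end of the double bond. C3 goes to C1 and N4 goes to C5, so the tert-butyl group and the methylthio group stand on neighbouring carbons of the product `CS[C@H:1]1[C@@H:3](C(C)(C)C)[N:9]=[N:4][CH2:5]1`. Within the same step C3-N9 drops to a single bond and C1-C5 drops to a single bond. The drawn product has no formal charges and keeps a double bond between the two nitrogen atoms. At the saddle point the reacting atoms C1, C3, N9, N4 and C5 form a ring of five atoms. The saddle point and the minima on both sides of it were optimised at B3LYP-D3(BJ)/def2-SVP; every other level is a single point on those structures. How high is the barrier at the level of the geometries, and what do the other levels give for the same saddle point? A convention comes before any energy: barriers are counted from the separated molecules; unless something else is named they are given in electronic energy, in the gas phase, at B3LYP-D3(BJ)/def2-SVP. At the level of the optimisation the calculation finds a barrier of 14.0 kcal/mol in electronic energy above the separated molecules at B3LYP-D3(BJ)/def2-SVP in the gas phase. The energy of the ring closure is, in the same treatment, a -31.4 kcal/mol reaction energy in electronic energy between the separate, relaxed molecules of the two sides at B3LYP-D3(BJ)/def2-SVP in the gas phase. The next level in turn yields a barrier of 18.0 kcal/mol in electronic energy above the separated molecules at M06-2X/6-311+G(d,p)//B3LYP-D3(BJ)/def2-SVP in the gas phase. As for the shift, set against B3LYP-D3(BJ)/def2-SVP, M06-2X/6-311+G(d,p)//B3LYP-D3(BJ)/def2-SVP raises the barrier, counted from the separated molecules, by 4.0 kcal/mol, both in electronic energy in the gas phase. Its companion for the whole step is a -35.9 kcal/mol reaction energy in electronic energy between the separate, relaxed molecules of the two sides at M06-2X/6-311+G(d,p)//B3LYP-D3(BJ)/def2-SVP in the gas phase. The remaining level returns a barrier of 18.9 kcal/mol in electronic energy above the separated molecules at ωB97M-V/def2-TZVP//B3LYP-D3(BJ)/def2-SVP in the gas phase. For the ring closure it has a -36.1 kcal/mol reaction energy in electronic energy between the separate, relaxed molecules of the two sides at ωB97M-V/def2-TZVP//B3LYP-D3(BJ)/def2-SVP in the gas phase. Set against B3LYP-D3(BJ)/def2-SVP, ωB97M-V/def2-TZVP//B3LYP-D3(BJ)/def2-SVP raises the barrier, counted from the separated molecules, by 4.9 kcal/mol, both in electronic energy in the gas phase.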